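How high is the barrier for this step, and what does its transition state look like: `c1(ccc(C([N:4](Cc2ccccc2)CCC[CH2:5][Br:2])(c2ccccc2)c2ccccc2)cc1)OC>>C1CC[CH2:5][N+:4]1(Cc1ccccc1)C(c1ccc(OC)cc1)(c1ccccc1)c1ccccc1.[Br-:2]`?

Seeing only the structures, the forecaster reasoned that the lone pair of N4 would attack C5 from the side opposite Br2.

The change drawn is a ring closure in which an amine drives out bromide from its own chain.

Look first at what is drawn. On the left, N4 carries a benzyl group, a carbon bearing two phenyl rings and a methoxyphenyl ring, and a four-carbon chain, and C5 of that chain holds Br2. On the right, N4 is a positively charged ring nitrogen and bromide is an anion. Two bonds change: N4-C5 forms and C5-Br2 breaks.

Now go back to the forecaster's reasoning on the energy. The forecaster reasoned that a neutral molecule would turn into an ion pair in the gas phase. It judged that separation of charge to be costly. It thought that only the attraction between the nitrogen centre and the departing bromide, with the polarizability of the large aryl groups, would offset the cost. The large groups around N4 were expected to add further cost as the nitrogen took on its tetrahedral ammonium shape. The forecaster expected a barrier below that of a displacement between two separate molecules, and it thought the cost at nitrogen would keep the barrier up. It pictured the carbon-bromine bond well stretched at the saddle point. It also reasoned that the large groups would resist close approach, so N4-C5 should sit slightly long there.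

Now for the calculation. The source of the energies and geometries is OrbMol v2, which is a neural network potential. Barriers start from the reactant-side minimum, as gas-phase electronic energy.

How high is the climb, then? The calculation arrives at a barrier that comes to 35.2 kcal/mol. The blind guess of 26.0 kcal/mol for the barrier lay 9.2 kcal/mol too low. Comparing the two sides of the step, the calculation yields a reaction energy that comes to 11.9 kcal/mol from one end of the path to the other, with the products still together as an ion pair. A single starting conformer stands behind the barrier.

How far has each bond changed at the transition state? GFN2-xTB yielded the Wiberg bond orders. The optimised structure carries an N4-C5 bond order of 0.35 in the transition state alongside a C5-Br2 bond order of 0.53.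

Let us take the lengths bond by bond, beginning with the bond that breaks. The reactant has C5-Br2 measuring 1.95 Å at the reactant end. The saddle point has C5-Br2 measuring 2.51 Å in the transition structure. The forecast of 2.60 Å for C5-Br2 turned out 0.09 Å too long.

Next comes the bond that forms. In the product we find N4-C5 of length 1.54 Å at the path's end. The computed saddle point shows N4-C5 of length 2.04 Å at the saddle. The forecast of 2.08 Å for N4-C5 lay 0.04 Å too long. The potential mimics ωB97M-V with def2-TZVPD. The uphill reaction energy belongs to the gas phase. A polar solvent stabilises the ammonium and bromide ions, and there such a ring closure runs downhill.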